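Let us put the step on the board and read it from left to right: `CC(C)(c1ccco1)[C:1]#[CH:4].C[S:2][OH:8]>>CC(C)(c1ccco1)/[CH:1]=[CH:4]/[S@@:2](C)=[O:8]`

We take the alkyne to begin with. C4 is its terminal carbon and carries its own hydrogen. C1 is the inner alkyne carbon, and its neighbour is a quaternary carbon bearing two methyl groups and a furan ring, attached through the ring carbon next to the ring oxygen. On the other side of the board, S2 carries a methyl group and O8, and O8 carries H8. In the structure on the right, C1 bears the former H8, C4 bears S2, and S2 keeps its methyl group and O8. The link C1-C4 is drawn triple on the left and double on the right, and S2-O8 goes from single to double. Reading across, C1-H8 forms, C4-S2 forms and O8-H8 breaks, so there are two new bonds and one lost, all in the same step as drawn. The atoms C1, C4, S2, O8 and H8 are the ones we keep in view.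

The step drawn here, read from left to right, is a syn addition of a sulfenic acid to an alkyne over five centres, giving the vinyl sulfoxide.

Now we walk along the path from the reactant end, and two conventions go on the board for that. The setting, unless another is named: electronic energy, B3LYP-D3(BJ)/def2-SVP, the gas phase; a barrier is measured from the complex of the two partners. The bond orders are of Wiberg's kind, in the IAO basis.

We start with the distances from H8 to C1 and to O8, and from S2 to C4. 1% of the way along the stretch of the path in which the bonds change the electronic energy at B3LYP-D3(BJ)/def2-SVP in the gas phase lies 7.9 kcal/mol above the complex of the two partners; C1-H8 measures 1.96 Å (bond order 0.06), C4-S2 measures 2.82 Å (0.07), O8-H8 measures 0.99 Å (0.80).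

Where does the transition state lie? The transition state lies at 47% of the stretch of the path in which the bonds change. The climb to it comes out as a barrier of 17.8 kcal/mol at B3LYP-D3(BJ)/def2-SVP in the gas phase, in electronic energy, above the complex of the two partners. Beside it stands a barrier of 21.2 kcal/mol at ωB97M-V/def2-TZVP//B3LYP-D3(BJ)/def2-SVP in the gas phase, in electronic energy, above the complex of the two partners.

The hydrogen is the next thing to follow, with O8 on one side and C1 on the other. Do O8-H8 and C1-H8 change together or one after the other? Along the path O8-H8 and C1-H8 change together. And how do those two bonds stand against each other at the transition state? O8-H8 and C1-H8 are about equally far along at the transition state. Where along the stretch does each of the three bonds reach its midpoint? C1-H8 is half changed at 50% of the stretch of the path in which the bonds change, C4-S2 is half changed at 49% of that stretch, and O8-H8 is half changed at 50% of that stretch.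

We read C1-H8, C4-S2 and O8-H8 once more, at a point beyond the transition state. 51% of the way along the stretch of the path in which the bonds change the electronic energy at B3LYP-D3(BJ)/def2-SVP in the gas phase lies 16.6 kcal/mol above the complex of the two partners; C1-H8 measures 1.31 Å (bond order 0.50), C4-S2 measures 2.34 Å (0.48), O8-H8 measures 1.29 Å (0.38).

From the point at 51% of that stretch the energy has 33.5 kcal/mol yet to fall to the minimum at the product end of the path. The calculation finds a reaction energy of -16.9 kcal/mol at B3LYP-D3(BJ)/def2-SVP in the gas phase, in electronic energy, between the minima at the two ends of the path. Oxidised sulfur needs a larger basis than def2-SVP. B3LYP-D3(BJ)/def2-SVP puts this step's reaction energy too high: on the same geometries ωB97M-V/def2-TZVP gives -24.9 kcal/mol.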